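In the ketene `O=[C:3]=[CH:2]Cl` a chlorine atom sits on C2, next to the central carbon C3, which carries the ketene oxygen. In the aldehyde `[O:6]=[CH:4]C1OCCO1` the carbonyl carbon C4, doubly bonded to O6, carries a dioxolane ring. The product `O=[C:3]1[O:6][C@@H:4](C2OCCO2)[C@@H:2]1Cl` holds a four-membered ring with one oxygen in it. Two bonds form, C2-C4 and C3-O6, and C2-C3 and C4-O6 each drop to a single bond.

The forecaster pictured O6 attacking C3 in a single transition state. The forecaster reasoned that O6 would have to do all the nucleophilic work against a neutral ketene. Chlorine on C2 should make C3 a better electrophile and should lower the barrier somewhat. The dioxolane ring on C4 should make O6 slightly less nucleophilic and should raise the barrier a little. The forecaster argued that two new sigma bonds would replace two pi bonds and that the ketene would start high in energy. The four-membered ring was thought to take back part of that gain.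

In what comes now, barriers are counted from the separated molecules; unless something else is named they are given in electronic energy, in the gas phase, at ωB97M-V/def2-TZVP//B3LYP-D3(BJ)/def2-SVP. For the saddle point between these structures, the calculation finds a barrier of 15.9 kcal/mol in electronic energy above the separated molecules at ωB97M-V/def2-TZVP//B3LYP-D3(BJ)/def2-SVP in the gas phase. The blind forecast of 26.0 kcal/mol for the barrier in electronic energy above the separated molecules at ωB97M-V/def2-TZVP//B3LYP-D3(BJ)/def2-SVP in the gas phase lies 10.1 kcal/mol over the calculated value. The step as a whole carries a reaction energy of -42.7 kcal/mol in electronic energy between the separate, relaxed molecules of the two sides at ωB97M-V/def2-TZVP//B3LYP-D3(BJ)/def2-SVP in the gas phase. The blind forecast of -22.0 kcal/mol for the reaction energy in electronic energy between the separate, relaxed molecules of the two sides at ωB97M-V/def2-TZVP//B3LYP-D3(BJ)/def2-SVP in the gas phase lies 20.7 kcal/mol over the calculated value.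

The same saddle point can be quoted in other kinds of energy. With zero-point energy included, it stands at a barrier of 17.7 kcal/mol in electronic energy with zero-point energy above the separated molecules at ωB97M-V/def2-TZVP//B3LYP-D3(BJ)/def2-SVP in the gas phase. Enthalpy gives a barrier of 16.9 kcal/mol in enthalpy above the separated molecules at ωB97M-V/def2-TZVP//B3LYP-D3(BJ)/def2-SVP in the gas phase. In free energy with harmonic vibrations, the saddle point carries a barrier of 30.6 kcal/mol in free energy (harmonic, 1 atm) above the separated molecules at ωB97M-V/def2-TZVP//B3LYP-D3(BJ)/def2-SVP in the gas phase. Seen as a shift, going from electronic energy to free energy (harmonic, 1 atm) at B3LYP-D3(BJ)/def2-SVP in the gas phase raises the barrier, counted from the separated molecules, by 14.6 kcal/mol.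

The treatment of low modes after Grimme gives each vibration an entropy between that of a harmonic oscillator and that of a free rotor, closer to the rotor the softer the vibration, while zero-point energy and enthalpy stay harmonic. This treatment yields a barrier of 31.1 kcal/mol in free energy (low modes after Grimme, 1 atm) above the separated molecules at ωB97M-V/def2-TZVP//B3LYP-D3(BJ)/def2-SVP in the gas phase.

The standard state is the remaining choice. With harmonic vibrations, the change of standard state gives a barrier of 28.7 kcal/mol in free energy (harmonic, 1 M) above the separated molecules at ωB97M-V/def2-TZVP//B3LYP-D3(BJ)/def2-SVP in the gas phase. With low modes after Grimme and that same standard state, the saddle point comes out at a barrier of 29.2 kcal/mol in free energy (low modes after Grimme, 1 M) above the separated molecules at ωB97M-V/def2-TZVP//B3LYP-D3(BJ)/def2-SVP in the gas phase.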